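`C[CH:4]1[O:8]CC[O:13]1>>C[C-:4]=[O+:8]CC[OH:13]` is the first reaction and `N[c:9]1[cH:5][c:12](O)[nH:11][cH:10]1>>N[C:9]1=[CH:5][C:12]2(O)[CH:10]1[NH:11]2` is the second reaction. Of the opening of a methyl-substituted dioxolane by a hydrogen shift from carbon to oxygen and the closure of an amino-hydroxy pyrrole to a bicycle, which has the higher barrier in electronic energy, which in free energy, and what becomes of the gap between the two on the way from the one to the other?

The first reaction starts from `C[CH:4]1[O:8]CC[O:13]1`. The molecule is a saturated five-membered ring built from three carbons and two oxygens. The two oxygens, O8 and O13, both sit on C4, and a chain of two methylene groups joins them on the other side. C4 is an acetal carbon: besides its two oxygens it bears a methyl group and the hydrogen H4. Counted off the drawing, the bonds to hydrogen are three in the methyl group, four in the two methylene groups and one at C4, eight altogether. The bond C4-H4 breaks, and the ring bond C4-O13 breaks too. The five-membered ring is open at the end. The bond O13-H4 forms: the hydrogen that stood on carbon ends on the oxygen that has left the same carbon. The remaining carbon-oxygen bond, C4-O8, rises to a double bond. The product `C[C-:4]=[O+:8]CC[OH:13]` is an open chain. C4 keeps its methyl group and is drawn with a negative formal charge; O8, doubly bonded to it, is drawn with a positive one. At the other end of the two-carbon chain O13 now belongs to a hydroxyl group, which the reactant did not have. At the saddle point three of the four named atoms, C4, H4 and O13, form a ring, and C4-O8, which rises to a double bond, lies outside it.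

The second reaction starts from `N[c:9]1[cH:5][c:12](O)[nH:11][cH:10]1`. The molecule is a pyrrole, a five-membered ring of four carbons and one nitrogen. N11 carries a hydrogen and lies between C12 and C10. C12 bears a hydroxyl group, C9 bears an amino group, and C5 and C10 each bear one hydrogen. Counted off the drawing, the bonds to hydrogen are two in the amino group, one in the hydroxyl group, and one each at N11, C5 and C10, six altogether. One bond forms, C12-C10, which joins the two carbons that flank N11. Every ring bond of the reactant is still present in the product. In the carbon part, C12-C5 drops to a single bond, C9-C10 drops to a single bond, and C9-C5 rises to a double bond. The product `N[C:9]1=[CH:5][C:12]2(O)[CH:10]1[NH:11]2` is a bicycle. A three-membered ring that holds the nitrogen shares one edge with a four-membered ring of carbons. C12, N11 and C10 make up the ring with the nitrogen; C9, C5, C12 and C10 make up the carbon ring. The amino group stays on C9, the hydroxyl group stays on C12, a carbon shared by both rings, and every hydrogen stays on the atom that bore it.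

Both reactions turn one five-membered heterocycle into an isomer, and both leave the groups on the ring carbons where they were. The dioxolane ends with no ring, the pyrrole with two. The open chain carries a pair of formal charges and a new hydroxyl group; the bicycle is drawn uncharged and shows the same functional groups at the end that the pyrrole had at the start. The heteroatoms differ too: two oxygens in the ring of the one, one nitrogen in the ring of the other, with an oxygen and a further nitrogen attached outside. The dioxolane is saturated at the start and has a double bond at the end. Read side by side, in the first reaction a hydrogen is among the atoms whose bonds form or break, in the second reaction none is; both start from one molecule and end as one.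

Each barrier is counted from the minimum at the reactant end of the path; all stand at ωB97M-V/def2-TZVP on geometries from B3LYP-D3(BJ)/def2-SVP in the gas phase. Zero-point and thermal terms come from a frequency calculation at B3LYP-D3(BJ)/def2-SVP, at 298.15 K. The first reaction's barrier in kcal/mol: electronic energy 81.7; with zero-point energy 76.8; enthalpy 77.0; free energy (harmonic, 1 atm) 77.0; free energy (low modes after Grimme, 1 M) 76.8. From electronic energy to free energy, the second reaction's barrier in kcal/mol reads 85.3 (electronic energy), 83.1 (zero-point energy added), 82.8 (enthalpy), 83.3 (free energy, harmonic, 1 atm), 83.4 (free energy, low modes after Grimme, 1 M). Moving the standard state from 1 atm to 1 M leaves both free-energy barriers as they are: in each reaction one species goes in and one saddle point comes out. Apart from the standard state, the last step moves the first reaction's barrier by about -0.2 and the second's by about 0.0 kcal/mol: the low modes' treatment after Grimme.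

With the acetal ring opened and the pyrrole ring bridged, in electronic energy the second reaction's barrier is the higher by 3.6 kcal/mol, in free energy (low modes after Grimme, 1 M) by 6.6 kcal/mol: the gap has grown by 3.0 kcal/mol. For the hydrogen shift in the dioxolane and the carbon-carbon closure in the pyrrole, adding zero-point energy moves the first reaction's barrier by -4.9 and the second reaction's by -2.2 kcal/mol: the first reaction's step is the lower by 2.7 kcal/mol. Against the counts of bonds to hydrogen taken off the drawings, the first reaction has eight modes above 2,500 cm-1 in the reactant and seven at the saddle point; the second has six and six; in both the first count equals the number of bonds to hydrogen atoms. Sorted into bonds to hydrogen and the remainder, of the two zero-point steps the modes above 2,500 cm-1 give -4.3 in the first reaction and -0.6 kcal/mol in the second, 3.7 kcal/mol apart, the lower in the first reaction; all other modes together give -0.6 in the first and -1.6 kcal/mol in the second. Placed among pairs built alike, as in 79 of 100 pairs of this kind, the reaction with a hydrogen among the atoms whose bonds form or break has the lower zero-point step. The modes above 2,500 cm-1 are the stretches of the bonds to hydrogen; in the first reaction the hydrogen whose bond breaks has no such stretch at the saddle point, and that stretch's zero-point energy comes off the barrier. For the dioxolane opening, among the 345 reactions from one molecule, where a hydrogen goes from carbon to oxygen, the zero-point step has a median of -4.1 and its first and last tenth at -5.2 and -2.9 kcal/mol: the first reaction's, -4.9 kcal/mol, lies between these two tenths. In the pyrrole closure, the second reaction's zero-point step, -2.2 kcal/mol, lies between the first and the last tenth of the 5,257 reactions from one molecule with no hydrogen among the atoms whose bonds form or break: median -1.9, first and last tenth -3.3 and -0.8 kcal/mol.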